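A: Start with the drawing. `[CH:2]1=[CH:4][C@H:6](c2ccccn2)[CH2:3]1` is a cyclobutene: four ring carbons, with a double bond between C2 and C4. C6 is the saturated carbon beside C4, and it carries one hydrogen and a pyridine ring, joined through the ring carbon next to the nitrogen. C3 is the methylene of the ring, bonded to C2 and to C6.

B: So the only group on the reacting atoms sits on C6?

A: Yes. C2, C3 and C4 carry hydrogens alone.

B: Which bonds have to change?

A: C6-C3 breaks. C6-C4 rises to a double bond, C2-C3 rises to a double bond, and C4-C2 drops to a single bond. The four-membered ring opens to a diene with the pyridine ring on one end.

B: If both paths share those bonds, where is the fork?

A: In the arrangement about C6-C4. One path ends in the Z-alkene, `C=C/C=C\c1ccccn1`, and the other in the E-alkene, `C=C/C=C/c1ccccn1`. The paths go by the names of these two products.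

B: What would one expect from the structures alone?

A: The forecaster reasoned that this would be a thermal conrotatory ring opening. The forecaster pictured the pyridine ring at C6 swinging outward on the E-alkene path and inward on the Z-alkene path. The forecaster argued that inward rotation would push the ring toward the C2 and C3 end of the forming diene. It also reasoned that inward rotation would put the ring's pi system in a less favourable orientation to the breaking bond. The forecaster thought that an electron-poor ring should soften this penalty a little, since a low-lying acceptor orbital could mix with the breaking bond. The forecaster expected that a flat ring could partly twist aside. The forecaster expected that the E-alkene path would have the lower barrier, and it guessed a definite figure for the gap between the two. For the energies, unless something else is named, an energy here is an electronic energy at ωB97M-V/def2-TZVP on geometries from B3LYP-D3(BJ)/def2-SVP in the gas phase, and a barrier is counted from the reactant at its lowest located minimum. The blind forecast that the E-alkene path would have the lower barrier holds: the barrier in electronic energy above the reactant at its lowest located minimum at ωB97M-V/def2-TZVP//B3LYP-D3(BJ)/def2-SVP in the gas phase on the Z-alkene path, 38.2 kcal/mol, is higher than that on the E-alkene path, 32.2 kcal/mol. On the size of the gap, the blind forecast of 4.0 kcal/mol for the gap by which the E-alkene path would lie below the other, both barriers taken in electronic energy above the reactant at its lowest located minimum at ωB97M-V/def2-TZVP//B3LYP-D3(BJ)/def2-SVP in the gas phase, came out 2.0 kcal/mol too small, which counts as a hit.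

B: Does the calculation name a path, then?

A: The E-alkene path is favoured over the Z-alkene path, of the paths computed. As for the separation, the barrier in electronic energy above the reactant at its lowest located minimum at ωB97M-V/def2-TZVP//B3LYP-D3(BJ)/def2-SVP in the gas phase of the E-alkene path lies 6.0 kcal/mol below that of the Z-alkene path.

B: Now the saddle points themselves. How far along is each one, and where does the breaking bond stand?

A: By bond order is meant the Wiberg bond order in the IAO basis, by charge the IAO charge, at B3LYP-D3(BJ)/def2-SVP. The transition state is central in both paths. For the breaking bond itself, C6-C3 at the E-alkene transition state, 2.15 Å, is shorter than that bond at the Z-alkene transition state, 2.19 Å.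

B: And the charges at the two ends of that bond?

A: The two paths are about the same in the charge on C6 and the charge on C3, all at the transition state.

B: What about the two dienes, measured against the reactant?

A: The reaction energy in electronic energy between the separate, relaxed molecules of the two sides at ωB97M-V/def2-TZVP//B3LYP-D3(BJ)/def2-SVP in the gas phase on the E-alkene path, -12.6 kcal/mol, is lower than that on the Z-alkene path, -10.0 kcal/mol.

B: How do the barriers stand at the level that supplied the geometries?

A: The barrier in electronic energy above the reactant at its lowest located minimum at B3LYP-D3(BJ)/def2-SVP in the gas phase on the Z-alkene path, 34.3 kcal/mol, is higher than that on the E-alkene path, 28.3 kcal/mol.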